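`C[C:6](=[O:5])[CH:8]=[C:10]=[O:2].CCOC[CH:7]=[O:1]`

Look at what sits around the reacting atoms. C10 is a ketene carbon, double-bonded to O2 and to C8. C8 is joined to the ketone carbon C6, which carries O5 and a methyl group. The other molecule is an aldehyde: C7 carries O1, one hydrogen and an ethoxymethyl group. The step as drawn is `C[C:6](=[O:5])[CH:8]=[C:10]=[O:2].CCOC[CH:7]=[O:1]>>CCOC[C@H:7]1[O:5][C:6](C)=[CH:8][C:10](=[O:2])[O:1]1`. As drawn, from left to right, this step is a [4+2] cycloaddition of an alpha-oxoketene with a carbonyl compound to a 1,3-dioxin-4-one. Two bonds form, O5-C7 and C10-O1. C6-C8 rises to a double bond, while O5-C6, C8-C10 and C7-O1 each drop to a single bond. The product has a six-membered ring.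

The forecaster reasoned that C10 should be strongly electron-poor. It reasoned that the lone pairs of O1 could attack that carbon readily, and that this should keep the barrier down. The forecaster expected a step that releases energy, with the ketene and aldehyde double bonds giving way to two new carbon-oxygen single bonds. It reasoned that the ester group of the product should add strong stabilisation, and that the new ring should cost almost nothing.

What follows is electronic energy at ωB97M-V/def2-TZVP on geometries from B3LYP-D3(BJ)/def2-SVP in the gas phase wherever nothing else is named, with each barrier counted from the separated molecules. The calculation puts the saddle point at a barrier of 4.7 kcal/mol in electronic energy above the separated molecules at ωB97M-V/def2-TZVP//B3LYP-D3(BJ)/def2-SVP in the gas phase. The blind forecast of 11.0 kcal/mol for the barrier in electronic energy above the separated molecules at ωB97M-V/def2-TZVP//B3LYP-D3(BJ)/def2-SVP in the gas phase came out 6.3 kcal/mol too high.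

Now the other kinds of energy for that same saddle point. Next comes a barrier of 7.0 kcal/mol in electronic energy with zero-point energy above the separated molecules at ωB97M-V/def2-TZVP//B3LYP-D3(BJ)/def2-SVP in the gas phase. Enthalpy brings a barrier of 6.1 kcal/mol in enthalpy above the separated molecules at ωB97M-V/def2-TZVP//B3LYP-D3(BJ)/def2-SVP in the gas phase. The free energy of activation is the free-energy gap between the starting molecules and the saddle point, the quantity that governs the rate. Here the climb stands at a barrier of 20.2 kcal/mol in free energy (harmonic, 1 atm) above the separated molecules at ωB97M-V/def2-TZVP//B3LYP-D3(BJ)/def2-SVP in the gas phase. Another treatment of the low modes brings a barrier of 21.1 kcal/mol in free energy (low modes after Grimme, 1 atm) above the separated molecules at ωB97M-V/def2-TZVP//B3LYP-D3(BJ)/def2-SVP in the gas phase. A change of standard state leads to a barrier of 18.3 kcal/mol in free energy (harmonic, 1 M) above the separated molecules at ωB97M-V/def2-TZVP//B3LYP-D3(BJ)/def2-SVP in the gas phase. Both changes at once give a barrier of 19.2 kcal/mol in free energy (low modes after Grimme, 1 M) above the separated molecules at ωB97M-V/def2-TZVP//B3LYP-D3(BJ)/def2-SVP in the gas phase.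

So far every count has begun at the separated molecules. The two partners also meet in a complex, a minimum at the reactant end of the path. Starting there, the calculation shows a barrier of 10.4 kcal/mol in electronic energy above the complex of the two partners at ωB97M-V/def2-TZVP//B3LYP-D3(BJ)/def2-SVP in the gas phase. The same start carries a barrier of 13.3 kcal/mol in free energy (low modes after Grimme, 1 M) above the complex of the two partners at ωB97M-V/def2-TZVP//B3LYP-D3(BJ)/def2-SVP in the gas phase. Counted from the complex of the two partners the barrier in electronic energy at B3LYP-D3(BJ)/def2-SVP in the gas phase is 8.8 kcal/mol higher than counted from the separated molecules. Keep basis-set superposition in mind: with a double-zeta basis, partners that sit close use each other's basis functions, so the complex and the saddle point both come out a few kcal/mol too low relative to the separated molecules.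

Where does the step lead? The separated molecules and the product stand at a -33.0 kcal/mol reaction energy in electronic energy between the separate, relaxed molecules of the two sides at ωB97M-V/def2-TZVP//B3LYP-D3(BJ)/def2-SVP in the gas phase. The blind forecast of -30.0 kcal/mol for the reaction energy in electronic energy between the separate, relaxed molecules of the two sides at ωB97M-V/def2-TZVP//B3LYP-D3(BJ)/def2-SVP in the gas phase came out 3.0 kcal/mol too high. The path itself shows a -24.1 kcal/mol reaction energy in electronic energy between the minima at the two ends of the path at ωB97M-V/def2-TZVP//B3LYP-D3(BJ)/def2-SVP in the gas phase. The geometry level gives a -24.1 kcal/mol reaction energy in electronic energy between the minima at the two ends of the path at B3LYP-D3(BJ)/def2-SVP in the gas phase.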